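`O=[C:4]([N:1]=[N+:8]=[N-:2])[C:5]1(c2cccc(F)c2)CCC1>>[N:2]#[N:8].O=[C:4]=[N:1][C:5]1(c2cccc(F)c2)CCC1`

`O=[C:4]([N:1]=[N+:8]=[N-:2])[C:5]1(C2OCCO2)CCC1>>[N:2]#[N:8].O=[C:4]=[N:1][C:5]1(C2OCCO2)CCC1`

One class holds both reactions shown: taken from left to right as drawn, either one is a Curtius rearrangement.

Notes to self: the 3-fluorophenyl member and the 1,3-dioxolan-2-yl member share one reacting core, and the same atom labels serve for both. The left-hand side is a single molecule, an acyl azide: carbonyl carbon C4 is bonded to C5, a carbon of a four-membered carbocycle, and to the azide chain N1, N8, N2. The right-hand side is two molecules: dinitrogen, made of N8 and N2, and an isocyanate that carries the four-membered ring.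

The bond changes are the same in both members. C5-N1 is the new bond. C5-C4 breaks, and N1-N8 breaks. C4-N1 rises to a double bond, and N8-N2 rises to a triple bond.

One group is changed: the substituent on C5. In the 3-fluorophenyl member, it is a benzene ring with fluorine meta to the point of attachment. In the 1,3-dioxolan-2-yl member, it is a five-membered ring with two oxygens, attached through the carbon between those oxygens. In each member, the group sits directly on C5, an atom whose bonds change, on both sides of the reaction. On the left-hand side, that places it one bond from C4; on the right-hand side, one bond from N1.

Both reaction energies are defined alike: the difference between the separate, relaxed molecules of the two sides, with the left-hand side subtracted; lower means further towards the negative; at 1.0 kcal/mol or less apart, two reaction energies are too close to call; reactants and products keep the structures optimised at B3LYP-D3(BJ)/def2-SVP, where their harmonic frequencies are computed as well; neither the level nor the medium changes: each number is a reaction energy at B3LYP-D3(BJ)/def2-SVP in the gas phase; free energy is meant at 298.15 K, with each molecule as an ideal gas at 1 atm; both reactions split one molecule into two; the entropy gained with the new free motion enters only the free energy, with a minus sign.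

The 3-fluorophenyl member has a reaction energy of -43.5 kcal/mol in electronic energy, the 1,3-dioxolan-2-yl member one of -48.7 kcal/mol; the difference comes to 5.2 kcal/mol, and the lower value belongs to the 1,3-dioxolan-2-yl member.

For the reaction energy in free energy the calculation returns -56.3 kcal/mol for the 3-fluorophenyl member and -61.1 kcal/mol for the 1,3-dioxolan-2-yl member; the 1,3-dioxolan-2-yl member's reaction energy is the lower of the two, by 4.8 kcal/mol.

Run the 1,3-dioxolan-2-yl member's reaction forwards and the 3-fluorophenyl member's backwards, on paper: the energy of that exchange is the 1,3-dioxolan-2-yl member's reaction energy less the 3-fluorophenyl member's.

The shifts from electronic energy to free energy are -12.8 kcal/mol (the 3-fluorophenyl member) and -12.4 kcal/mol (the 1,3-dioxolan-2-yl member); the difference was -5.2 kcal/mol and becomes -4.8 kcal/mol: a change of 0.4 kcal/mol.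

In this class, where 297 pairs of 203 reactions are counted, the median sizes are 12.7 kcal/mol for the shift of a reaction energy and 0.4 kcal/mol for the change of a difference; in eight pairs out of ten the change stays at 0.8 kcal/mol or less; a lower member can be named in electronic energy in 148 pairs: in free energy the same member is lower in 126, the other in none, and the call is too close in 22; this pair was itself counted.

If a further pair from the class is to be judged, estimate the difference in free energy by the one in electronic energy; eight times out of ten the two lie within 0.8 kcal/mol; of the 148 ranked pairs the ranking survives in 126; single reaction energies are shifted at least twice as much, 12.7 kcal/mol against 0.4 kcal/mol in the median; the accuracy of the harmonic treatment is not what these counts test.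

Held against that rule, this pair's difference changes by 0.4 kcal/mol, within the rule's 0.8 kcal/mol; the 1,3-dioxolan-2-yl member stays the lower member, in electronic energy and in free energy.

How often such an estimate holds was counted on some computed cases of the class; for further cases it may hold less often.

With the geometries unchanged, a better level, ωB97M-V/def2-TZVP, gives electronic reaction energies of -52.8 kcal/mol for the 3-fluorophenyl member and -58.1 kcal/mol for the 1,3-dioxolan-2-yl member.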